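`C[N:1]1[C:9](=[O:7])[C:2](=O)[C:6](Cl)=[C:5]1c1cc(F)cc(F)c1`

A methyl group on N1, a chlorine atom on C6 and a phenyl ring bearing two fluorine atoms on C5 stand on or next to the reacting atoms of `C[N:1]1[C:9](=[O:7])[C:2](=O)[C:6](Cl)=[C:5]1c1cc(F)cc(F)c1>>C/[N:1]=[C:5](\c1cc(F)cc(F)c1)[C:6](Cl)=[C:2]=O.[C-:9]#[O+:7]`. As drawn, from left to right, this step is a loss of carbon monoxide from a pyrrole-2,3-dione to an imidoylketene. The reactant is one five-membered ring of a nitrogen and four carbons. Its atoms run N1, C9, C2, C6, C5, and C5 is bonded back to N1. C9 carries O7 as a carbonyl oxygen and is bonded to N1 as the carbon of an amide group. C2 stands next to it as a second carbonyl carbon, with an oxygen that bears no label. C6 and C5 share the one carbon-carbon double bond of the five-membered ring. The two fluorine atoms stand on the phenyl ring at the positions meta to C5. The product side holds two separate molecules. One is `C/[N:1]=[C:5](/[C:6](Cl)=[C:2]=O)c1cc(F)cc(F)c1`, an open chain with N1 at one end and a ketene group at C2 at the other. The second is `[C-:9]#[O+:7]`, carbon monoxide, made up of C9 and O7, with a formal negative charge on C9 and a formal positive charge on O7. Two bonds break: N1-C9 and C9-C2. No bond forms between atoms that are apart in the reactant. N1-C5 rises to a double bond, and C2-C6 rises to a double bond. C6-C5 drops to a single bond. C9-O7, drawn double in the reactant, is drawn triple in carbon monoxide. One set of geometries, optimised at B3LYP-D3(BJ)/def2-SVP, serves both levels; by reaction energy is meant the difference between the separate, relaxed molecules of the two sides; all energies are electronic energies in the gas phase. The reaction energy of this step is 45.9 kcal/mol at B3LYP-D3(BJ)/def2-SVP, 37.2 kcal/mol at B3LYP-D3(BJ)/def2-TZVP; the shift is -8.7 kcal/mol. Among the 226 steps counted for this class, the median shift is -9.1 kcal/mol and eight of ten fall between -9.6 kcal/mol and -8.5 kcal/mol; among those counted, this step lies inside that span. For a further step of this class, the reaction energy at B3LYP-D3(BJ)/def2-TZVP is estimated as the one at B3LYP-D3(BJ)/def2-SVP less 9.1 kcal/mol; the margin is 0.6 kcal/mol (how far the span above reaches from its median); the margin tells how well the one level can stand in for the other in this class, not how accurate either is. Worked on this step, 45.9 kcal/mol less 9.1 kcal/mol makes 36.8 kcal/mol; the calculation at B3LYP-D3(BJ)/def2-TZVP has 37.2 kcal/mol, a gap of 0.4 kcal/mol, inside the margin.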